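`Fc1ccc([C:5]#[N+:3][CH2-:6])cc1.C[C:2](C(F)F)=[O:9]>>C[C@:2]1(C(F)F)[C:5](c2ccc(F)cc2)=[N:3][CH2:6][O:9]1`

`[CH:5]#[N+:3][CH2-:6].C[C:2](C(F)F)=[O:9]>>C[C@@:2]1(C(F)F)[CH:5]=[N:3][CH2:6][O:9]1`

The pair shown is made of two reactions of a single class: each time, from left to right as drawn, a 1,3-dipolar cycloaddition of a nitrile ylide to a carbonyl group.

Same in both reactions: the ketone on the left-hand side, with C2 double-bonded to O9 and carrying a methyl and a difluoromethyl group, and the three-atom ylide chain beside it, C5 triple-bonded to N3, and N3 joined to the methylene carbon C6. Formal charges on that chain: plus on N3, minus on C6. The right-hand side is a single molecule each time, a five-membered ring of C2, C5, N3, C6 and O9, and the ring has no formal charges.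

Bonds, for both reactions at once. New on the right: C5-C2 and C6-O9, both single. Gone: the carbon-oxygen double bond of the ketone; C2-O9 drops to a single bond. The triple bond at N3 is a double bond in the ring, with C5 as its other end. C2 now has four different substituents: methyl, difluoromethyl, O9 and C5.

The one changed group sits on C5. In the 4-fluorophenyl member, C5 bears a benzene ring with fluorine para to the point of attachment; in the hydrogen member, C5 bears a hydrogen atom. That puts the group directly on an atom whose bonds change, on both sides: on the left at the triple-bonded end of the chain, on the right on the ring carbon bound to C2 and double-bonded to N3. The fluorine stands further off, across that benzene ring.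

Only the medium changes; the reaction energies stay electronic and at B3LYP-D3(BJ)/def2-SVP; lower means more negative or less positive, and a lower member is named only where the two differ by more than 1.0 kcal/mol; one definition serves both members: right-hand side less left-hand side, taken between the separate, relaxed molecules of the two sides; the same structures, those optimised in the gas phase, are used in both media.

The 4-fluorophenyl member's reaction energy in the gas phase amounts to -58.5 kcal/mol, the hydrogen member's to -57.2 kcal/mol; the 4-fluorophenyl member's reaction energy is the lower of the two, by 1.3 kcal/mol.

For the reaction energy in a conductor-like polarizable continuum model of acetonitrile the calculation returns -56.2 kcal/mol for the 4-fluorophenyl member and -55.5 kcal/mol for the hydrogen member; with a difference of 0.7 kcal/mol no lower member is named.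

The difference, the hydrogen member's reaction energy less the 4-fluorophenyl member's, is what a formal exchange would cost or give: the hydrogen member's reaction forwards together with the 4-fluorophenyl member's backwards.

On going from the gas phase to the conductor-like model of acetonitrile the reaction energy of the 4-fluorophenyl member shifts by +2.3 kcal/mol, the one of the hydrogen member by +1.7 kcal/mol; the difference reads +1.3 kcal/mol in the gas phase and +0.7 kcal/mol in the conductor-like model of acetonitrile and so changes by 0.6 kcal/mol.

For this class the count runs over 38 pairs, which draw on 39 reactions: this change of medium shifts a reaction energy by 2.2 kcal/mol and the difference within a pair by 0.3 kcal/mol, median sizes; in eight pairs out of ten the difference changes by at most 0.6 kcal/mol; for the 26 pairs that can be ranked in the gas phase, the ranking in the conductor-like model of acetonitrile is the same in 24, reversed in none and too close to call in 2; the pairs counted for the class include this pair.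

For one more pair from the class, carry the difference in the gas phase over unchanged; eight times out of ten the difference in the conductor-like model of acetonitrile lies within 0.6 kcal/mol of that; the lower member stays the lower in 24 of 26 pairs that can be ranked; one reaction energy alone shifts by 2.2 kcal/mol in the median, at least double the 0.3 kcal/mol of a difference; what is measured is the change of medium, not the error of the continuum model.

This pair's own difference changes by 0.6 kcal/mol between the two settings, within the rule's 0.6 kcal/mol; the ranking that can be given in the gas phase, with the 4-fluorophenyl member lower, is too close to call in the conductor-like model of acetonitrile.

How often such an estimate holds was counted on some computed cases of the class; for further cases it may hold less often.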